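`COc1ccc([C-:8]([CH:6]=[CH2:2])[N+:5]#[C:7]C)cc1`

Which bonds have to be made, and which have to be broken, among C2, C6, C7, C8 and N5 in `COc1ccc([C-:8]([CH:6]=[CH2:2])[N+:5]#[C:7]C)cc1>>COc1ccc([C:8]2=[CH:6][CH2:2][C:7](C)=[N:5]2)cc1`?

The step drawn here, read from left to right, is a 1,5-electrocyclisation of a C-vinyl nitrile ylide.

Let us go through the list as drawn, and you can tick each bond off against the structures. One bond has to be made: C7-C2 forms, between two carbons that share no bond in the reactant. Is any bond broken outright? None is; the other changes are changes of bond order. C6-C2 drops to a single bond. C8-C6 rises to a double bond. C7-N5 is a triple bond in the reactant and a double bond in the product. C8-N5 is drawn as a single bond on both sides of the arrow.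

What does the reactant look like? Read along its open chain and you meet C2, C6, C8, N5 and C7 in that order, with C2 and C7 at the two ends. What sits on each of these atoms? C2 is a methylene end with two hydrogens, and C6 bears one hydrogen. C8 bears a phenyl ring with a methoxy group para to C8. N5 bears nothing beyond its two chain neighbours, C8 and C7, and C7 bears a methyl group. Which atoms carry formal charge? C8 carries the negative one and N5 the positive one.

What is new in the product? It has a five-membered ring, closed by C7-C2, and it is drawn neutral: C7 now bears C2 beside its methyl group, and C2 is a ring methylene.

Gas phase, electronic energies, barriers from the reactant at its lowest located minimum; the geometries come from B3LYP-D3(BJ)/def2-SVP. This step's barrier reads 11.4 kcal/mol at M06-2X/def2-TZVP and 8.8 kcal/mol at ωB97M-V/def2-TZVP, a move by -2.6 kcal/mol. That move has a median of -2.8 kcal/mol in its class (39 steps computed alike) and runs from -3.2 kcal/mol to -2.6 kcal/mol in eight of ten: this step lies at the upper edge of that span. Add the class's median to a barrier at M06-2X/def2-TZVP: in eight of ten or more of these steps the sum lay within 0.4 kcal/mol of the barrier at ωB97M-V/def2-TZVP; on a next step of the class allow for as much. On this step itself 11.4 kcal/mol with the median added gives 8.6 kcal/mol, 0.2 kcal/mol from the 8.8 kcal/mol at ωB97M-V/def2-TZVP: within that allowance; with nothing added the two barriers lie 2.6 kcal/mol apart; this step is one of the 39 steps counted.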